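`C[C:8]1=[CH:5]C[CH:9]=[CH:3]1.C1COC([CH:7]=[O:2])O1`

Question: what happens to the barrier and to the transition state of the reaction between a cyclopentadiene and an aldehyde when the methyl group on C8 of the diene is replaced by a chloro group?

The methyl diene is `CC1=CCC=C1` and the chloro diene is `ClC1=CCC=C1`. Both meet the aldehyde `[O:2]=[CH:7]C1OCCO1`, which has a dioxolane ring on its carbonyl carbon C7. The methyl member is drawn as `C[C:8]1=[CH:5]C[CH:9]=[CH:3]1.C1COC([CH:7]=[O:2])O1>>C[C:8]1=[CH:3][C@@H:9]2C[C@H:5]1[C@H:7](C1OCCO1)[O:2]2`. The diene ends C5 and C9 take up C7 and O2, and the new bonds are C5-C7 and C9-O2. C8-C3 rises to a double bond, while C5-C8, C3-C9 and C7-O2 each drop to a single bond. C8 forms neither of the new bonds. It stands directly beside C5, which forms one of them.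

From these structures the forecaster reasoned that the diene would donate and the carbonyl would accept. It argued that positive character would spread over C8, C3 and C9 as C5-C7 formed. A methyl group on C8 should stabilise that character. Chlorine should withdraw by induction and give only part of that back through its lone pairs. The forecaster concluded that the methyl member would have the lower barrier. It also judged how wide the gap would be.

Here the level is ωB97M-V/def2-TZVP//B3LYP-D3(BJ)/def2-SVP in the gas phase, energies are told in electronic energy and a barrier is measured from the separated molecules, save where something else is named. The blind forecast that the methyl member would have the lower barrier holds: the barrier in electronic energy above the separated molecules at ωB97M-V/def2-TZVP//B3LYP-D3(BJ)/def2-SVP in the gas phase for the chloro member, 13.7 kcal/mol, is higher than that for the methyl member, 12.2 kcal/mol. On the width of the gap, the blind forecast of 1.8 kcal/mol for the gap by which the methyl member would lie below the other, both barriers taken in electronic energy above the separated molecules at ωB97M-V/def2-TZVP//B3LYP-D3(BJ)/def2-SVP in the gas phase, came out 0.3 kcal/mol too large, which counts as a hit. Going from the methyl member to the chloro member, the barrier in electronic energy above the separated molecules at ωB97M-V/def2-TZVP//B3LYP-D3(BJ)/def2-SVP in the gas phase of the chloro member lies 1.5 kcal/mol above that of the methyl member.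

Now the transition states, where the reacting atoms form a ring of six atoms, endo in both members. The bond orders are of Wiberg's kind, in the IAO basis and the charges are IAO charges, at B3LYP-D3(BJ)/def2-SVP. Take C5-C7, the new bond at the atom beside C8, and then C9-O2. C5-C7 is further along than C9-O2 at the transition state of the methyl member, and C5-C7 is further along than C9-O2 at the transition state of the chloro member. Along the path, the transition state is central in both members. For the bonds and the atoms that react, the two members are about the same in the share of its change in bond order that C5-C7 has made, the share of its change in bond order that C9-O2 has made, the charge on C5, the charge on C9, the charge on C7 and the charge on O2, all at the transition state.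

The step ends at the adducts `CC1=C[C@@H]2C[C@H]1[C@H](C1OCCO1)O2` and `ClC1=C[C@@H]2C[C@H]1[C@H](C1OCCO1)O2`. For these two products, the reaction energy in electronic energy between the separate, relaxed molecules of the two sides at ωB97M-V/def2-TZVP//B3LYP-D3(BJ)/def2-SVP in the gas phase for the methyl member, -17.7 kcal/mol, is lower than that for the chloro member, -16.5 kcal/mol. Finally, the barrier in electronic energy above the separated molecules at B3LYP-D3(BJ)/def2-SVP in the gas phase for the chloro member, 8.6 kcal/mol, is higher than that for the methyl member, 7.1 kcal/mol.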